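The question is what the step between a formamidine and trimethylamine does to its reacting atoms, and what correction and what margin belong to its barrier. In the reaction `C/[N:8]=[CH:4]\N.C[N:7](C)[CH3:2]>>C[N:8]([CH:4](N)[N:7](C)C)[CH3:2]`, N8 of the formamidine carries a methyl group and is doubly bonded to C4, and C4 bears a hydrogen and an amino group; N7 of trimethylamine carries two methyl groups besides the methyl carbon C2. Sorted by what happens to the bonds, this step stands with steps that start from two molecules, from a public data set, recomputed at one level, in which likewise two carbon-nitrogen bonds form, a carbon-nitrogen bond breaks and a carbon-nitrogen double bond becomes a single bond. Of a structure only the changing bonds, and which of them have an atom in common, decide on membership; 10 non-hydrogen atoms is the largest member's size.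

The double bond of the step is C4-N8 in the formamidine, and C4 is the carbon that stands between the two nitrogens of that molecule. Trimethylamine has single bonds alone, and its three methyl groups are alike as drawn. N7 is the nitrogen that attacks C4, and N7-C4 forms as a new bond. C2-N7 breaks, and the methyl carbon C2 passes to N8, where C2-N8 forms as a new bond. C4-N8 drops to a single bond. At the saddle point the reacting atoms C2, N7, C4 and N8 form a ring of four atoms. In the product `C[N:8]([CH3:2])[CH:4](N)[N:7](C)C`, C4 bears a hydrogen, the amino group, N7 and N8, and N8 now bears two methyl groups and C4.

Both barriers count from the separated molecules, at B3LYP-D3(BJ)/def2-SVP, with geometries and harmonic frequencies of that level, as ideal gases at 298.15 K and 1 atm each; in this class two molecules meet at the saddle point. Zero-point energy, thermal enthalpy and entropy all change on the way up; the first two changes, and minus the temperature times the third, make the electronic barrier a free energy of activation. +11.3 kcal/mol: that is the correction of this step, whose barrier is 73.5 kcal/mol in electronic energy and 84.8 kcal/mol in free energy. The entropy term alone comes to +11.9 kcal/mol: at the saddle point two molecules move as one unit, and free motion has turned into vibration. Counted over 102 of the class's steps, the correction has a median of +13.9 kcal/mol; the middle four fifths reach from +12.0 kcal/mol to +15.1 kcal/mol; the step told here lies under that range. An estimate for a further step of the class: its electronic barrier and 13.9 kcal/mol on top, give or take 1.9 kcal/mol; at least four counted steps in five bear that out. Here: 73.5 kcal/mol plus 13.9 kcal/mol makes 87.4 kcal/mol, against 84.8 kcal/mol computed: 2.6 kcal/mol apart, outside the margin.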